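The forecaster saw the structures, the bonds that change, the level, the medium and the question, and it saw no number of the calculation. You get the same view of the structures: `C/[N+:8]([CH2-:3])=[CH:6]/C.C[Se][CH:4]=[CH2:1]>>C[Se][C@@H:4]1[C@H:6](C)[N:8](C)[CH2:3][CH2:1]1`. The step drawn here, read from left to right, is a 1,3-dipolar cycloaddition of an azomethine ylide to an alkene. Partner A is `[CH2-:3]/[N+:8](C)=[CH:6]\C`, which bears C3, C6 and N8, and partner B is `[CH2:1]=[CH:4][Se]C`, which bears C1 and C4.

Read the drawing with me. N8 carries a methyl group and stands between C3, a methylene end, and C6, which bears a methyl group. In partner B, a methylseleno group sits on C4, and C1 is the bare end of the double bond. Two bonds form, C3-C1 and C6-C4, and they close a five-membered ring that contains N8. C4-C1 drops to a single bond, and C6-N8 drops to a single bond as well.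

What might you conclude from the structures alone? The forecaster reasoned that partner A was a strongly nucleophilic donor with a high-lying occupied orbital. It thought that the selenium lone pair left partner B somewhat electron-rich, and it expected a barrier above that of an electron-poor alkene. The polarizable selenium should still lower the empty orbital of partner B somewhat. The forecaster concluded that the great reactivity of partner A would help as well.

And the two new bonds? C3 was thought to be the more nucleophilic end, and C1 was thought to be the more accessible one. The forecaster reasoned that attack there would leave negative charge on C4, where selenium could accommodate it. It expected C3-C1 to be the shorter bond at the transition state, and it expected C6-C4, between two substituted carbons, to trail it. The forecaster argued that the high-lying donor orbital and an exothermic ring closure would make the transition state early.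

Now to the calculation. How high is the climb? What follows is electronic energy at ωB97M-V/def2-TZVP on geometries from B3LYP-D3(BJ)/def2-SVP in the gas phase, with each barrier counted from the complex of the two partners, wherever nothing else is named. The transition state computed for this step is the exo one; the endo one lies lower in energy. On the geometries optimised at B3LYP-D3(BJ)/def2-SVP, the saddle point's and those of the minima on both sides, the barrier in electronic energy above the complex of the two partners in the gas phase comes to 3.1 kcal/mol at B3LYP-D3(BJ)/def2-SVP, 2.8 kcal/mol at PBE0-D3(BJ)/def2-TZVP, 4.3 kcal/mol at ωB97X-D/def2-SVP, 6.1 kcal/mol at ωB97X-D/def2-TZVP and 4.4 kcal/mol at ωB97M-V/def2-TZVP. The blind forecast of 11.0 kcal/mol for the barrier in electronic energy above the complex of the two partners at ωB97M-V/def2-TZVP//B3LYP-D3(BJ)/def2-SVP in the gas phase was 6.6 kcal/mol too high.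

Across the whole step, the calculation has a reaction energy of -62.8 kcal/mol in electronic energy between the minima at the two ends of the path at ωB97M-V/def2-TZVP//B3LYP-D3(BJ)/def2-SVP in the gas phase. What does bending each molecule cost? Partner A carries an electronic distortion energy of partner A of 6.9 kcal/mol at B3LYP-D3(BJ)/def2-SVP in the gas phase. Partner B carries an electronic distortion energy of partner B of 8.1 kcal/mol at B3LYP-D3(BJ)/def2-SVP in the gas phase. Beside these stands an electronic interaction energy of -17.4 kcal/mol between the two distorted partners at the transition state at B3LYP-D3(BJ)/def2-SVP in the gas phase.

Let us look at the saddle point itself, which has a single imaginary frequency of 263i cm-1. The optimised structure has C3-C1 at 2.41 Å at the transition state. The forecast of 2.15 Å for C3-C1 was 0.26 Å too short. For the second new bond, the structure has C6-C4 at 2.60 Å. The forecast of 2.50 Å for C6-C4 was 0.10 Å too short, which counts as a hit. How does the imaginary mode divide the motion? C3-C1 makes up 65% of the stretching of the two forming bonds in the imaginary mode, and C6-C4 makes up 35% of the stretching of the two forming bonds in the imaginary mode.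

By bond order is meant the Wiberg bond order in the IAO basis, by charge the IAO charge, at B3LYP-D3(BJ)/def2-SVP. Among the bonds already present, the calculation has C4-C1 with a bond order of 1.66 at the transition state, C6-N8 with a bond order of 1.34 and C3-N8 with a bond order of 1.30. And how far have the new bonds come? C3-C1 has covered 29% of the way to its product bond order, and C6-C4 has covered 23% of the way to its product bond order. On average the two forming bonds stand at 26% of their change in bond order. The blind forecast that the transition state would be early holds: the transition state is early.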